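Student: How high is the climb in `CNC(=O)[C@H]1C[C@@:8]2(C)[N:2]=[N:3][C@@H:5]1[N:7]=[N:9]2>>CNC(=O)[C@H]1C[C:8](C)=[N:2][N:3]=[CH:5]1.[N:7]#[N:9]`, and what does the top of that climb look like?

Tutor: The forecaster thought of a single collapsing event that would push the N9-N7 unit out as dinitrogen. Let us hold on to that thought and read the drawing slowly, since everything else grows out of it.

The step drawn here, read from left to right, is a retro-Diels-Alder loss of dinitrogen from the bicyclic adduct of an azine and an alkene.

Look at the left side with me. Two bridgehead carbons, C8 and C5, are tied together by three bridges of two atoms each. One bridge is the nitrogen pair N2 and N3, another is the nitrogen pair N7 and N9, and the third is made of two carbons: a methylene next to C8 and, next to C5, the carbon that bears the methylamide group. C8 carries a methyl group and C5 carries a hydrogen. Any ring you trace through two of the bridges has six members. Now the right side. C8-N9 breaks and N7-C5 breaks, and N9 and N7 leave as dinitrogen. C8-N2 rises to a double bond, C5-N3 rises to a double bond, and N3-N2 drops to a single bond. What remains is a six-membered ring with the methyl group and the methylamide group still in place.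

From there, the forecaster reasoned that the step should be strongly exothermic because the products would gain a triple bond in dinitrogen and a conjugated carbon-nitrogen-nitrogen-carbon array. It reasoned that such a step should have an early transition state, one resembling the reactant. The forecaster expected both carbon-nitrogen bonds to be clearly stretched at that point, with the emerging double bonds still undeveloped. It argued that the barrier should be low because the departing nitrogen pair would leave an unsaturated, conjugating ring. The forecaster judged that the two breaking bonds were unequal. It reasoned that partial positive or radical character should be better stabilised at the fully substituted C8 than at C5 with its hydrogen. It therefore expected C8-N9 to be slightly longer than N7-C5 at the top of the path.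

With that reasoning laid out, we can turn to the calculation and take your questions one at a time. What follows is electronic energy at ωB97X-D/def2-TZVP on geometries from B3LYP-D3(BJ)/def2-SVP in the gas phase wherever nothing else is named, with each barrier counted from the reactant at its lowest located minimum. The path has a single stage.

So how high is the climb? The calculation gives a barrier of 12.3 kcal/mol in electronic energy above the reactant at its lowest located minimum at ωB97X-D/def2-TZVP//B3LYP-D3(BJ)/def2-SVP in the gas phase. The blind forecast of 13.0 kcal/mol for the barrier in electronic energy above the reactant at its lowest located minimum at ωB97X-D/def2-TZVP//B3LYP-D3(BJ)/def2-SVP in the gas phase came out 0.7 kcal/mol too high, which counts as a hit. For the step as a whole, the energy balance is a -37.5 kcal/mol reaction energy in electronic energy between the separate, relaxed molecules of the two sides at ωB97X-D/def2-TZVP//B3LYP-D3(BJ)/def2-SVP in the gas phase.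

Next we walk along the two bonds that must break, one bridgehead at a time. At the methyl-bearing carbon, the stretch runs from C8-N9 at 1.49 Å at the reactant end of the path to C8-N9 at 1.84 Å at the transition state. The forecast of 2.05 Å for C8-N9 came out 0.21 Å too long. At the other bridgehead, the stretch runs from N7-C5 at 1.48 Å at the reactant end of the path to N7-C5 at 1.79 Å at the transition state. The forecast of 1.98 Å for N7-C5 came out 0.19 Å too long. Set side by side, N7-C5 at the transition state, 1.79 Å, is shorter than C8-N9, 1.84 Å.

Lengths tell only part of the story, so let us also ask how much bonding each link carries at the top. By bond order is meant the Wiberg bond order in the IAO basis, by charge the IAO charge, at B3LYP-D3(BJ)/def2-SVP. The pair of breaking bonds shows a bond order of 0.53 for C8-N9 at the transition state and a bond order of 0.58 for N7-C5. Around the ring, the two carbon-nitrogen links carry a bond order of 1.27 for C8-N2 and a bond order of 1.27 for C5-N3, and the nitrogen-nitrogen link carries a bond order of 1.52 for N3-N2. Inside the departing pair, the calculation has a bond order of 2.35 for N9-N7.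

How much of the journey is that? C8-N9 has covered 45% of the way to its product bond order, and N7-C5 has covered 40% of the way to its product bond order. The two breaking bonds have made 42% of their change in bond order on average. C8-N9 and N7-C5 are about equally far along at the transition state.

That brings us to your second question. On the look of the top, the blind forecast that the transition state would be early does not hold: the saddle point is central.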